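Which bonds change in the step `[H]/N=C(\C[C:1](=C)[NH2:4])[CH:5]=[O:3]>>[H]/N=C1\C[C:1](=C)[O:3][CH:5]1[NH2:4]`, and where does its barrier stand among the steps of its class? What is called its class here: steps of two public data sets, computed anew, whose bonds form, break and change in order between the same elements and in the same pattern as this one's. C1 is an alkene carbon. It carries the amino group N4 and is double-bonded to a terminal carbon with two hydrogens; its third bond runs to a methylene group. That methylene group joins C1 to an imine carbon, whose nitrogen bears one hydrogen. The same imine carbon holds C5, the carbon of a formyl group: C5 bears one hydrogen and is double-bonded to O3. The reactant `[H]/N=C(/[CH:5]=[O:3])C[C:1](=C)[NH2:4]` is an open chain with no ring, with an amino alkene at one end and an imino aldehyde at the other. The reacting atoms are C1, N4, C5 and O3. N4 stands on C1 and O3 stands on C5, and two carbons, the methylene carbon and the imine carbon, lie between C1 and C5. The step moves N4 from C1 to C5, while O3 stays on C5 and also bonds to C1. In the same step C1-N4 breaks, N4-C5 forms, C1-O3 forms and C5-O3 drops to a single bond. At the saddle point the reacting atoms form a ring of four atoms. No hydrogen changes its place: N4 keeps both of its hydrogens, and the alkene and the imine are drawn unchanged on both sides. The product `[H]/N=C1\C[C:1](=C)[O:3][CH:5]1[NH2:4]` holds a new five-membered ring of O3, C5, the imine carbon, the methylene carbon and C1. C5 now bears O3, N4, the imine carbon and one hydrogen, and C1 now bears O3 beside its terminal alkene carbon and the methylene carbon. Gas phase, electronic energies, barriers from the minimum at the reactant end of the path; the geometries come from B3LYP-D3(BJ)/def2-SVP. This step's barrier reads 69.4 kcal/mol at B3LYP/def2-SVP and 68.4 kcal/mol at B3LYP-D3(BJ)/def2-SVP, a move by -1.0 kcal/mol. The 96 steps of its class computed alike show -0.3 kcal/mol in the median for that change, eight of ten between -1.0 kcal/mol and +0.2 kcal/mol: this step lies at the lower edge of that span. A small median move, -0.3 kcal/mol: what counts on a next step of this class computed alike is the allowance, 0.7 kcal/mol around the barrier at B3LYP/def2-SVP with the median added: it held in eight of ten or more of these steps. For this step the sum is 69.1 kcal/mol and the barrier at B3LYP-D3(BJ)/def2-SVP 68.4 kcal/mol: 0.7 kcal/mol apart, within the allowance; with nothing added the two barriers lie 1.0 kcal/mol apart; this step is one of the 96 steps counted.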